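I begin with the drawing. One member is `Fc1ccc([C:8]#[N+:3][CH2-:7])cc1.FC(F)C[C:1]#[CH:5]>>Fc1ccc([C:8]2=[N:3][CH2:7][C:1](CC(F)F)=[CH:5]2)cc1`. The other is `Fc1ccc([C:8]#[N+:3][CH2-:7])cc1.FC(F)(F)OC[C:1]#[CH:5]>>Fc1ccc([C:8]2=[N:3][CH2:7][C:1](COC(F)(F)F)=[CH:5]2)cc1`. I read the atoms off one at a time. C7 and C8 sit on either side of N3. C8 bears the para-fluorophenyl ring. C7 is a bare methylene end. C5 and C1 are the two alkyne carbons. C5 carries one hydrogen. C1 carries a methylene carbon, and that carbon holds the varied group. In one member this group is difluoromethyl. In the other it is trifluoromethoxy. The change therefore sits on no reacting atom. It stands one saturated carbon away from C1. The molecule with C7 and C8 is identical in both members. Two bonds form, C8-C5 and C7-C1. The product holds a five-membered ring.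

The forecaster reasoned that both groups would pull inductively through the saturated carbon. It judged that the oxygen of the trifluoromethoxy group would send a somewhat larger pull to the alkyne. It argued that a more electron-poor alkyne would be a better partner for the nucleophilic ylide. The forecaster expected the trifluoromethoxy member to have the lower barrier. It also guessed a size for the gap.

What follows is electronic energy at ωB97M-V/def2-TZVP on geometries from B3LYP-D3(BJ)/def2-SVP in the gas phase wherever nothing else is named, with each barrier counted from the separated molecules. On the order of the two members, the blind forecast that the trifluoromethoxy member would have the lower barrier holds: the barrier in electronic energy above the separated molecules at ωB97M-V/def2-TZVP//B3LYP-D3(BJ)/def2-SVP in the gas phase for the difluoromethyl member, 8.2 kcal/mol, is higher than that for the trifluoromethoxy member, 5.8 kcal/mol. The blind forecast of 1.2 kcal/mol for the gap by which the trifluoromethoxy member would lie below the other, both barriers taken in electronic energy above the separated molecules at ωB97M-V/def2-TZVP//B3LYP-D3(BJ)/def2-SVP in the gas phase, came out 1.2 kcal/mol too small, which counts as a hit. Between the two members, the barrier in electronic energy above the separated molecules at ωB97M-V/def2-TZVP//B3LYP-D3(BJ)/def2-SVP in the gas phase of the trifluoromethoxy member lies 2.4 kcal/mol below that of the difluoromethyl member.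

Now I look inside each transition state. I hold each finding to its own member. The charges are IAO charges and the bond orders are of Wiberg's kind, in the IAO basis, at B3LYP-D3(BJ)/def2-SVP. The varied group hangs one carbon from C1. My next question concerns C7-C1, and then C8-C5. At the transition state of the difluoromethyl member, C7-C1 and C8-C5 are about equally far along. I place the step on its path next: the transition state is early in both members. Then I set the two members side by side. The two members are about the same in the share of its change in bond order that C8-C5 has made, the share of its change in bond order that C7-C1 has made, the charge on C8, the charge on C7 and the charge on C1, all at the transition state.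

That leaves C5, the alkyne carbon with the hydrogen. The calculation has C5 with a charge of -0.23 e at the transition state of the difluoromethyl member beside C5 with a charge of -0.21 e at the transition state of the trifluoromethoxy member.

I move on to the end of the step, where the ring stands closed. There, the reaction energy in electronic energy between the separate, relaxed molecules of the two sides at ωB97M-V/def2-TZVP//B3LYP-D3(BJ)/def2-SVP in the gas phase for the difluoromethyl member, -97.0 kcal/mol, is higher than that for the trifluoromethoxy member, -98.9 kcal/mol.

I make one last check on the two barriers. For these, the barrier in electronic energy above the separated molecules at B3LYP-D3(BJ)/def2-SVP in the gas phase for the difluoromethyl member, 5.5 kcal/mol, is higher than that for the trifluoromethoxy member, 2.6 kcal/mol.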